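In `c1cc(C2CCC2)c[n:4]c1`, the pyridine nitrogen N4 carries no substituent, and each of its two ring neighbours bears a hydrogen. The cyclobutyl group stands on a ring carbon separated from N4 by one ring atom. In the dioxirane `[CH2:2]1[O:3][O:7]1`, C2, O3 and O7 close a three-membered ring, and C2 bears two hydrogens. The step as drawn is `c1cc(C2CCC2)c[n:4]c1.[CH2:2]1[O:3][O:7]1>>c1cc(C2CCC2)c[n+:4]([O-:3])c1.[CH2:2]=[O:7]`. The step drawn here, read from left to right, is an oxidation of a pyridine at nitrogen to its N-oxide by a dioxirane. Read from the structures, N4-O3 forms, while O3-O7 and O3-C2 break. O7-C2 rises to a double bond, and C2 and O7 leave as `C=O`. In `[O-:3][n+:4]1cccc(C2CCC2)c1`, N4 has a positive formal charge and O3 a negative one. The saddle point of this step and the minima on both sides were optimised at B3LYP-D3(BJ)/def2-SVP in the gas phase; every other level named below is a single point on those structures. How high is the barrier, what is the reaction energy, and how far do these numbers differ from level to level? Unless something else is named, an energy here is an electronic energy at B3LYP-D3(BJ)/def2-SVP in the gas phase and a barrier is counted from the separated molecules. The calculation gives a barrier of 9.2 kcal/mol in electronic energy above the separated molecules at B3LYP-D3(BJ)/def2-SVP in the gas phase. For the two sides of the step it finds a reaction energy that comes to -34.7 kcal/mol in electronic energy between the separate, relaxed molecules of the two sides at B3LYP-D3(BJ)/def2-SVP in the gas phase. What do the other levels give for this saddle point? The next two levels share one basis set. The first of the pair brings a barrier of 12.4 kcal/mol in electronic energy above the separated molecules at B3LYP/6-31G(d)//B3LYP-D3(BJ)/def2-SVP in the gas phase, beside a reaction energy that comes to -29.7 kcal/mol in electronic energy between the separate, relaxed molecules of the two sides at B3LYP/6-31G(d)//B3LYP-D3(BJ)/def2-SVP in the gas phase. From B3LYP-D3(BJ)/def2-SVP to B3LYP/6-31G(d)//B3LYP-D3(BJ)/def2-SVP the barrier, counted from the separated molecules, rises by 3.2 kcal/mol; both barriers are in electronic energy in the gas phase. The second of the pair comes to a barrier of 9.2 kcal/mol in electronic energy above the separated molecules at B3LYP-D3(BJ)/6-31G(d)//B3LYP-D3(BJ)/def2-SVP in the gas phase, beside a reaction energy that comes to -30.4 kcal/mol in electronic energy between the separate, relaxed molecules of the two sides at B3LYP-D3(BJ)/6-31G(d)//B3LYP-D3(BJ)/def2-SVP in the gas phase. From B3LYP-D3(BJ)/def2-SVP to B3LYP-D3(BJ)/6-31G(d)//B3LYP-D3(BJ)/def2-SVP the barrier, counted from the separated molecules, moves by 0.0 kcal/mol: the two values count as about the same; both barriers are in electronic energy in the gas phase. The remaining three levels share another basis set. What barrier and what reaction energy does each of them give? The first of the three yields a barrier of 13.5 kcal/mol in electronic energy above the separated molecules at PBE0-D3(BJ)/def2-TZVP//B3LYP-D3(BJ)/def2-SVP in the gas phase, paired with a reaction energy that comes to -31.0 kcal/mol in electronic energy between the separate, relaxed molecules of the two sides at PBE0-D3(BJ)/def2-TZVP//B3LYP-D3(BJ)/def2-SVP in the gas phase. From B3LYP-D3(BJ)/def2-SVP to PBE0-D3(BJ)/def2-TZVP//B3LYP-D3(BJ)/def2-SVP the barrier, counted from the separated molecules, rises by 4.3 kcal/mol; both barriers are in electronic energy in the gas phase. Next comes a barrier of 23.2 kcal/mol in electronic energy above the separated molecules at M06-2X/def2-TZVP//B3LYP-D3(BJ)/def2-SVP in the gas phase, paired with a reaction energy that comes to -27.4 kcal/mol in electronic energy between the separate, relaxed molecules of the two sides at M06-2X/def2-TZVP//B3LYP-D3(BJ)/def2-SVP in the gas phase. From B3LYP-D3(BJ)/def2-SVP to M06-2X/def2-TZVP//B3LYP-D3(BJ)/def2-SVP the barrier, counted from the separated molecules, rises by 14.0 kcal/mol; both barriers are in electronic energy in the gas phase. The third of these levels yields a barrier of 19.8 kcal/mol in electronic energy above the separated molecules at ωB97M-V/def2-TZVP//B3LYP-D3(BJ)/def2-SVP in the gas phase, paired with a reaction energy that comes to -27.9 kcal/mol in electronic energy between the separate, relaxed molecules of the two sides at ωB97M-V/def2-TZVP//B3LYP-D3(BJ)/def2-SVP in the gas phase. From B3LYP-D3(BJ)/def2-SVP to ωB97M-V/def2-TZVP//B3LYP-D3(BJ)/def2-SVP the barrier, counted from the separated molecules, rises by 10.6 kcal/mol; both barriers are in electronic energy in the gas phase.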